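I start with what is on the two bottles. The azide `COC(=O)C[N:2]=[N+:4]=[N-:9]` is a chain of three nitrogens. N2, at one end of that chain, is tied to a methylene carbon, and that carbon carries the methyl ester group, which puts the ester one carbon away from the reacting nitrogen. N4 stands in the middle of the chain with a formal plus charge, and N9 stands at the open end with a formal minus charge and nothing else attached. The alkene `C[C:5](CO)=[CH2:1]` has two different ends. C1 is a bare methylene end with two hydrogens. C5 carries a methyl group and a hydroxymethyl group and has no hydrogen on it.

The reaction as drawn is `COC(=O)C[N:2]=[N+:4]=[N-:9].C[C:5](CO)=[CH2:1]>>COC(=O)C[N:2]1[N:4]=[N:9][C@:5](C)(CO)[CH2:1]1`. Two bonds form, N2-C1 and N9-C5. C1-C5 drops to a single bond, and N2-N4 drops to a single bond. The product holds a ring of five atoms, three of them nitrogen. C5 keeps its methyl and hydroxymethyl groups, and the side chain with the ester stays on N2.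

The step drawn here, read from left to right, is a 1,3-dipolar cycloaddition of an azide to an alkene.

The drawing leaves the height of the climb and its place on the path open. As for the numbers, the level is B3LYP-D3(BJ)/def2-SVP in the gas phase, the energies are given in electronic energy and a barrier is counted from the complex of the two partners, unless something else is named. By bond order is meant the Wiberg bond order in the IAO basis, by charge the IAO charge.

How high is the climb from the complex of the two partners? In the calculation the climb comes out as a barrier of 19.9 kcal/mol above the complex of the two partners, in electronic energy at B3LYP-D3(BJ)/def2-SVP in the gas phase. Alongside it stands a barrier of 23.5 kcal/mol above the complex of the two partners, in electronic energy at ωB97M-V/def2-TZVP//B3LYP-D3(BJ)/def2-SVP in the gas phase.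

Where on the path does the transition state lie? The transition state lies at 41% of the stretch of the path in which the bonds change.

Is that early or late, going by the two forming bonds? Early or late is judged here by the bond orders: on average the two forming bonds have come 33% of their way at the transition state (early under 40%, late over 60%), which makes it early; the place on the way, in per cent of the stretch, is a second measure. The path has a single stage.

Now look at the gaps N2-C1 and N9-C5. 49% of the way along the stretch of the path in which the bonds change, the electronic energy at B3LYP-D3(BJ)/def2-SVP in the gas phase lies 19.2 kcal/mol above the complex of the two partners; N2-C1 measures 2.08 Å (bond order 0.42), N9-C5 measures 2.12 Å (0.41).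

The same two bonds, N2-C1 and N9-C5, are the ones to read at the next point. 97% of the way along that stretch, the energy lies at -15.1 kcal/mol; N2-C1 measures 1.57 Å (bond order 0.92), N9-C5 measures 1.62 Å (0.88).

The path goes on beyond the point at 97% of that stretch: the energy there is still 8.9 kcal/mol above the minimum at the product end of the path. The calculation gives a -24.0 kcal/mol reaction energy between the minima at the two ends of the path, in electronic energy at B3LYP-D3(BJ)/def2-SVP in the gas phase.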